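Reading the groups around the reacting atoms straight off the drawing: `C[C:3](C)([CH2:4]C1CC1)[N+:7](C)(C)[O-:8]>>C[C:3](C)=[CH:4]C1CC1.C[N:7](C)[OH:8]`. As drawn, from left to right, this step is a Cope elimination. The reactant is an amine oxide. N7 has a formal positive charge and is bonded to two methyl groups, to C3 and to O8, which has a formal negative charge. C3 bears two methyl groups besides its bonds to N7 and C4, and it has no hydrogen of its own. Its neighbour C4 is a methylene carbon, with H4, a second hydrogen and a cyclopropyl group. O8 and H4 both belong to this one molecule, linked through N7, C3 and C4. Going across the arrow, two bonds break and one forms. H4-C4 breaks, H4-O8 forms and C3-N7 breaks, and H4 passes from C4 to O8. C4-C3 rises to a double bond. One product is the alkene, with two methyl groups on C3, and a hydrogen and the cyclopropyl group on C4. The other is a neutral hydroxylamine, in which N7 is bonded to two methyl groups and O8, and O8 bears the former H4. The level is B3LYP-D3(BJ)/def2-SVP throughout, and the kind of energy is electronic; the geometries are those optimised in the gas phase, and a solvent model enters by single-point energies on them; every barrier is taken from the reactant at its lowest located minimum. The barrier of this step is 14.0 kcal/mol in the gas phase, 18.7 kcal/mol in a conductor-like polarizable continuum model of acetonitrile, a shift of +4.7 kcal/mol with the change of medium. Looking at all 73 counted steps of this class, the shifts centre on a median of +4.5 kcal/mol, with eight of ten inside +2.5 kcal/mol to +5.5 kcal/mol; this step is one of the counted; it lies within that span. For a further step that belongs to this class, to get the barrier in the conductor-like model of acetonitrile, add 4.5 kcal/mol to the one in the gas phase, the margin being 2.0 kcal/mol, the farthest that the span runs from its median; no error of a continuum model is in that margin, only the spread of the shift. Taking this step as the case, 14.0 kcal/mol plus 4.5 kcal/mol is 18.5 kcal/mol; in the conductor-like model of acetonitrile the calculation finds 18.7 kcal/mol, so that 0.2 kcal/mol lies between the two, inside the margin; without the 4.5 kcal/mol of the rule the gap is 4.7 kcal/mol. This step's gas-phase barrier is better taken from ωB97M-V/def2-TZVP, which on the same geometries gives 25.1 kcal/mol.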